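`CCC(=O)[CH2:9][c:8]1[n:5][o:4][c:2](=O)[o:7]1`

Groups first, for later me. C9 is a methylene carbon with two hydrogens and two carbon neighbours: ring carbon C8 on one side, a ketone carbonyl on the other, and that ketone carries an ethyl group at its other end. The reaction as drawn: `CCC(=O)[CH2:9][c:8]1[n:5][o:4][c:2](=O)[o:7]1>>CCC(=O)[CH2:9][N:5]=[C:8]=[O:7].O=[C:2]=[O:4]`. The step drawn here, read from left to right, is a loss of carbon dioxide from a dioxazolone to an isocyanate (the Lossen type).

The reactant, `CCC(=O)[CH2:9][c:8]1[n:5][o:4][c:2](=O)[o:7]1`, holds a five-membered ring made of C8, N5, O4, C2 and O7. Going round it: C8 bears the side chain through C9 and has no hydrogen. N5 comes next, with no substituent and no hydrogen, and it is joined to O4, giving the ring a nitrogen-oxygen link. O4 leads to C2, which carries a carbonyl oxygen outside the ring. O7 then closes the ring back to C8.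

Now the changes, all in the same step. N5-O4 breaks and C2-O7 breaks, and these two cuts lift C2 out of the ring together with O4 and its carbonyl oxygen. C9-C8 breaks as well, and C9-N5 forms: the methylene carbon moves off C8 and onto the neighbouring nitrogen. C8-O7 rises to a double bond, and O4-C2 rises to a double bond. N5 stays attached to C8 throughout. The ketone and the ethyl group have no part in the bond changes as drawn; they travel with C9.

What is new in `CCC(=O)[CH2:9][N:5]=[C:8]=[O:7]`: C9 sits on N5, and C8 bears N5 and O7 and nothing else. The other product, `O=[C:2]=[O:4]`, is C2 with its two oxygens.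

Electronic energies in the gas phase, barriers from the reactant at its lowest located minimum; both levels on geometries from B3LYP-D3(BJ)/def2-SVP. -3.5 kcal/mol: by so much this step's barrier moves from B3LYP-D3(BJ)/def2-SVP, 37.8 kcal/mol, to B3LYP-D3(BJ)/def2-TZVP, 34.3 kcal/mol. The class's own record, 213 steps computed alike: a median move of -4.0 kcal/mol, eight of ten from -4.5 kcal/mol to -3.1 kcal/mol: this step lies inside that span. For a next step of this class computed alike: add the class's median to the barrier at B3LYP-D3(BJ)/def2-SVP and allow for 0.9 kcal/mol: in eight of ten or more of these steps the sum lay that near the barrier at B3LYP-D3(BJ)/def2-TZVP. This step's own sum, 33.8 kcal/mol, misses its barrier at B3LYP-D3(BJ)/def2-TZVP by 0.5 kcal/mol: within the allowance; with nothing added the two barriers lie 3.5 kcal/mol apart; this step is one of the 213 steps counted. B3LYP-D3(BJ)/def2-TZVP puts this step's barrier too low: on the same geometries ωB97M-V/def2-TZVP gives 42.1 kcal/mol.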